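The forecaster thought at once of a six-membered ring closing in one go, and we start from the same drawing. On the board we have `Br/[CH:9]=[CH:2]/[CH:6]=[CH2:5].O=C1C=CC(=O)[CH:4]=[C:1]1F>>O=C1C=CC(=O)[C@H:4]2[C@H:9](Br)[CH:2]=[CH:6][CH2:5][C@@:1]12F`. To fix names, partner A is `[CH2:5]=[CH:6]/[CH:2]=[CH:9]/Br`, which bears C2, C5, C6 and C9, and partner B is `O=C1C=CC(=O)[C:1](F)=[CH:4]1`, which bears C1 and C4. As drawn, C5-C1 forms and C9-C4 forms. C9 carries the bromine and C5 is the plain methylene end of the four-carbon chain. C1 carries the fluorine, and C4 is its neighbour in the ring, with a hydrogen on it.

What would somebody say who has only this drawing? The forecaster reasoned that the fluorine polarises the double bond of the quinone so that C4 should be the carbon keener to accept electrons, which is probably mistaken, since fluorine's π donation enriches C4 and should leave C1 the keener of the two. It reasoned that C1 would end up as a carbon with four non-hydrogen neighbours, and it expected the bond to that carbon to trail. From this the forecaster concluded that C9-C4 would be clearly the shorter of the two contacts at the saddle point and that C5-C1 would be the longer one. On the position along the path, the forecaster argued that a large release of energy should pull the saddle point toward the starting side, but it thought the unequal bond making would push the shorter contact well along, so the guess was central. For the height, the forecaster judged that a quinone of this kind and a diene with only a weak push from bromine should give a moderate climb.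

Now we walk through what the optimised exo saddle point has, where the reacting atoms form a ring of six atoms. We begin at the fluorinated carbon, and there the structure shows C5-C1 measuring 2.14 Å at the transition state. The forecast of 2.42 Å for C5-C1 came out 0.28 Å too long. We move across the ring to the carbon that bears bromine, and we find C9-C4 measuring 2.32 Å. For this second contact, the forecast of 2.12 Å for C9-C4 came out 0.20 Å too short. Both contacts end alike in the cyclohexene ring, with C5-C1 measuring 1.53 Å at the product end of the path and C9-C4 measuring 1.53 Å.

How far have the bonds come by then? One convention before we answer: by bond order is meant the Wiberg bond order in the IAO basis, by charge the IAO charge, at B3LYP-D3(BJ)/def2-SVP. With that agreed, C5-C1 has made 40% of its change in bond order at the transition state, and C9-C4 has made 32% of its change in bond order. We write the mean next to them: on average the two forming bonds stand at 36% of their change in bond order. On the board beside it goes a synchronicity of 0.89 at the transition state, and along the path the bonds change in one stage. On where the saddle point sits, the blind forecast that the transition state would be central does not hold: this is an early transition state.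

The electrons are worth a line too. In the calculation partner A has given up 0.15 e of charge at the transition state, and the gap from the HOMO of partner A to the LUMO of partner B at B3LYP-D3(BJ)/def2-SVP, 2.6 eV, is smaller than the gap from the HOMO of partner B to the LUMO of partner A at B3LYP-D3(BJ)/def2-SVP, 6.5 eV.

That leaves the energies, so we settle how we count them: unless something else is named, an energy here is an electronic energy at ωB97M-V/def2-TZVP on geometries from B3LYP-D3(BJ)/def2-SVP in the gas phase, and a barrier is counted from the separated molecules. The overall change comes out as a reaction energy of -44.8 kcal/mol in electronic energy between the separate, relaxed molecules of the two sides at ωB97M-V/def2-TZVP//B3LYP-D3(BJ)/def2-SVP in the gas phase. On the geometry level itself we can split the climb into parts: the 21.2 kcal/mol of electronic energy to distort partner A, the 13.0 kcal/mol of electronic energy to distort partner B and the electronic interaction energy of -21.6 kcal/mol between them add up to the barrier of 12.6 kcal/mol in electronic energy above the separated molecules at B3LYP-D3(BJ)/def2-SVP in the gas phase. Finally, the number that was asked for is a barrier in electronic energy above the separated molecules at ωB97M-V/def2-TZVP//B3LYP-D3(BJ)/def2-SVP in the gas phase that comes to 19.1 kcal/mol. Set against it, the blind forecast of 18.0 kcal/mol for the barrier in electronic energy above the separated molecules at ωB97M-V/def2-TZVP//B3LYP-D3(BJ)/def2-SVP in the gas phase came out 1.1 kcal/mol too low, which counts as a hit.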